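The bonds to be made and broken can be read off the reaction as drawn: `CCOC(=O)[C:5]#[N+:4][O-:6].CC[C:3]#[C:7]C>>CCOC(=O)[c:5]1[n:4][o:6][c:7](C)[c:3]1CC`. Two bonds form, C5-C3 and O6-C7, and the drawing marks none as broken. Every atom of the two starting molecules stays in the product.

As drawn, from left to right, this step is a 1,3-dipolar cycloaddition of a nitrile oxide to an alkyne.

Which molecule supplies which atoms? The nitrile oxide `CCOC(=O)[C:5]#[N+:4][O-:6]` brings C5, N4 and O6. In it, C5 is triple-bonded to N4, N4 carries the formal positive charge, and O6, bonded to N4, carries the formal negative charge. The alkyne `C[C:7]#[C:3]CC` brings C3 and C7, joined by its triple bond.

What sits on the reacting atoms? C5 bears an ethyl ester group, attached through the carbonyl carbon. C3 bears an ethyl group and C7 a methyl group, so neither alkyne carbon carries a hydrogen. N4 and O6 bear no substituent. The two ends of the alkyne differ, and that gives the drawn step a definite pairing: the new bond C5-C3 joins the ester-bearing carbon to the ethyl-bearing carbon, and the new bond O6-C7 joins the oxygen to the methyl-bearing carbon.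

What does the product look like? It is the isoxazole `CCOC(=O)[c:5]1[n:4][o:6][c:7](C)[c:3]1CC`, whose ring runs from C5 to N4, O6, C7 and C3, and back to C5. The ester group keeps its place on C5, next to N4 and C3. The ethyl group keeps its place on C3, which stands between C5 and C7, and the methyl group stays on C7, next to O6.

What is left of the bonds already present? C5-N4, drawn as a triple bond in the nitrile oxide, stands in the product ring, and so does C3-C7, the triple bond of the alkyne. N4-O6 remains a link between those two atoms, now inside the ring.

Where on the path do the two molecules stand at the saddle point? There the reacting atoms C5, N4, O6, C7 and C3 form a ring of five atoms. How far have the two forming bonds come at that point, and where does this step stand among its like?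

Counted from the complex of the two partners, the energies are electronic, at B3LYP-D3(BJ)/def2-SVP in the gas phase; how far a bond has come is measured by the share made of its change in Wiberg bond order from end to end of the path. This step's barrier is 18.5 kcal/mol and its reaction energy -72.9 kcal/mol. The saddle point in numbers: C5-C3 2.27 Å (bond order 0.25) and O6-C7 2.43 Å (bond order 0.16).

The 158 steps of its class, computed alike, have a median of 18% for how far the two forming bonds have come at the saddle point, and eight of ten lie between 16% and 20%; here it is 18% on the mean: this step lies inside that span. Halved at the median of their reaction energies, -76.0 kcal/mol, these steps show a median of 17% at the saddle points of the more downhill half and of 19% in the other half: in this class the bonds have come less far at the saddle points of the more downhill steps; this step is of the less downhill half. Three classes computed alike, in the order of their median reaction energies, each with that median and with the median of how far the bonds have come at its saddle points: this step's own class, 158 steps: -76.0 kcal/mol, 18%; 61 steps of the kind a 1,3-dipolar cycloaddition of a diazo compound to a nitrile: -9.4 kcal/mol, 33%; 276 steps of the kind a retro-hetero-Diels-Alder loss of sulfur dioxide from a sultine to a diene: +7.3 kcal/mol, 55%. In this step's class the bonds have come within 2 points of the class's median in eight of ten or more of the steps: so much to allow for on a next step of the class; less far the more downhill that next step is.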